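What sits on the atoms that are about to react? The step as drawn is `F/[CH:7]=[CH:1]/[CH:5]=[CH2:2].c1coc([CH:3]=[O:9])n1>>F[C@@H:7]1[CH:1]=[CH:5][CH2:2][C@@H:3](c2ncco2)[O:9]1`. Fluorine stands on C7, at one end of the diene, and C2, at the other end, is a methylene end. C3 is an aldehyde carbon, double-bonded to O9, and it carries a five-membered ring with one oxygen and one nitrogen.

As drawn, from left to right, this step is a hetero-Diels-Alder reaction of a diene with a heterodienophile.

What must change to get from one side to the other? C2-C3 forms and C7-O9 forms, closing a ring of six atoms in the product. C3-O9 drops to a single bond, C1-C7 drops to a single bond, C2-C5 drops to a single bond, and C5-C1 rises to a double bond. The saddle point between the two sides and the minima on both sides were optimised at B3LYP-D3(BJ)/def2-SVP. At that saddle point the reacting atoms form a ring of six atoms, and its shape is exo. Every other level here is a single point on those geometries.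

Three things have to be known. How high is the barrier at the level that produced the geometries? What do the other two levels give for this same saddle point? And how far apart are the numbers, level by level?

What follows is electronic energy at B3LYP-D3(BJ)/def2-SVP in the gas phase, with each barrier counted from the separated molecules, wherever nothing else is named. On that footing the calculation finds a 15.9 kcal/mol barrier above the separated molecules, in electronic energy at B3LYP-D3(BJ)/def2-SVP in the gas phase. What stands in its place at the second level? Here the saddle point comes out with a 19.3 kcal/mol barrier above the separated molecules, in electronic energy at ωB97X-D/def2-SVP//B3LYP-D3(BJ)/def2-SVP in the gas phase. And at the third level? Its single point yields a 21.6 kcal/mol barrier above the separated molecules, in electronic energy at ωB97X-D/6-311+G(d,p)//B3LYP-D3(BJ)/def2-SVP in the gas phase.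

What do the three levels say of the far end of the path? The step starts with a -33.5 kcal/mol reaction energy between the separate, relaxed molecules of the two sides, in electronic energy at B3LYP-D3(BJ)/def2-SVP in the gas phase. The second level returns a -40.2 kcal/mol reaction energy between the separate, relaxed molecules of the two sides, in electronic energy at ωB97X-D/def2-SVP//B3LYP-D3(BJ)/def2-SVP in the gas phase. The third level returns a -35.4 kcal/mol reaction energy between the separate, relaxed molecules of the two sides, in electronic energy at ωB97X-D/6-311+G(d,p)//B3LYP-D3(BJ)/def2-SVP in the gas phase.

How far does each barrier lie from the one at the level of the geometries? Taking the levels in the same order, set against B3LYP-D3(BJ)/def2-SVP, ωB97X-D/def2-SVP//B3LYP-D3(BJ)/def2-SVP raises the barrier, counted from the separated molecules, by 3.4 kcal/mol; both barriers are in electronic energy in the gas phase. Turning to the remaining level, set against B3LYP-D3(BJ)/def2-SVP, ωB97X-D/6-311+G(d,p)//B3LYP-D3(BJ)/def2-SVP raises the barrier, counted from the separated molecules, by 5.7 kcal/mol; both barriers are in electronic energy in the gas phase.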